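What could the forecaster see, and what was hidden? It had the drawn structures, the list of bonds that change, and the name of the method and the medium. It saw no energy, no length and no bond order from the calculation.

What do the drawings show? The two reactants are `[NH:2]=[CH2:7]` and `C[N:4](C=O)[CH:9]=O`, and the single product is `C[N:4](C=O)[CH2:7][NH:2][CH:9]=O`. In the second reactant N4 bears a methyl group and two formyl groups, and C9 is the carbon of one of them. Between reactants and product, C7-N4 forms, N2-C9 forms and N4-C9 breaks. C7-N2 is drawn double in the reactant and drops to a single bond in the product. The four reacting atoms N4, C9, N2 and C7 make a ring of four at the saddle point.

How high did the forecaster think the barrier would be? The forecaster reasoned that a ring of four atoms gives poor orbital overlap. It thought that N4 shares its lone pair with two carbonyl groups, and that N4 should therefore be a poor nucleophile toward C7. From these two points it expected a costly step.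

Where did it put C9? The forecaster pictured C9 roughly equally placed between the two nitrogens and close to tetrahedral. It reasoned that N4 should be a good leaving group from C9, so that N4-C9 would give readily while N2-C9 was still developing. It therefore expected N2-C9 to be slightly the longer of the two distances.

What look did it give the transition state? The forecaster expected C7-N4 to be partly made as well, and so it guessed a central transition state.

What does the geometry of the saddle point look like? The calculation gives C7-N4 at 2.20 Å and N2-C9 at 1.61 Å and N4-C9 at 1.86 Å at the transition state. The guess that N2-C9 would be slightly longer than N4-C9 does not hold: N2-C9 is the shorter of the two.

How is the change in each bond counted? A convention is needed here: by bond order is meant the Wiberg bond order in the IAO basis, by charge the IAO charge, at B3LYP-D3(BJ)/def2-SVP on the data set's geometries. On the bond from C9 to the imine nitrogen the calculation finds that N2-C9 has made 59% of its change in bond order at the transition state. For the bond that breaks, N4-C9 has made 55% of its change in bond order. For the remaining new bond, C7-N4 has made 30% of its change in bond order. Across the three, on average the three forming and breaking bonds stand at 48% of their change in bond order. The imine bond itself appears with a C7-N2 bond order of 1.53.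

What do the energies refer to? For all of them, the level is B3LYP-D3/TZVP in the gas phase and the energies are given in electronic energy, unless something else is named; a barrier is counted from the separate reactants, each as the data set optimised it on its own. The energies are the RGD1 data set's own, at B3LYP-D3/TZVP; the set assigned the saddle point to this reaction with a trained classifier and reports no path followed from it at a DFT level; bond orders and charges are ours, at B3LYP-D3(BJ)/def2-SVP on the data set's geometries.

How high is the climb? The calculation gives a 46.9 kcal/mol barrier in electronic energy at B3LYP-D3/TZVP in the gas phase (above the separate reactants, each as the data set optimised it on its own).

What does the product side give back? The calculation gives a reaction energy of -27.2 kcal/mol in electronic energy at B3LYP-D3/TZVP in the gas phase (between the molecules of the two sides, each as the data set optimised it on its own). For the back reaction it gives a reverse barrier of 74.1 kcal/mol in electronic energy at B3LYP-D3/TZVP in the gas phase (above the product as the data set optimised it on its own).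

What became of the guess on the barrier? Here the blind forecast of 32.0 kcal/mol for the barrier in electronic energy at B3LYP-D3/TZVP in the gas phase (above the separate reactants, each as the data set optimised it on its own) came out 14.9 kcal/mol too low.

And the new bond at C9? Here the blind forecast of 1.70 Å for N2-C9 at the transition state came out 0.09 Å too long, which counts as a hit.

And the breaking bond at C9? Here the forecast of 1.65 Å for N4-C9 came out 0.21 Å too short.

And the place of the transition state between the two sides? Here the blind forecast that the transition state would be central holds: the transition state is central.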